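Let us put the reaction on the board: `[H]/[N:6]=[CH:7]\N.O=[CH:2][NH2:5]>>N[CH:7]([NH:6][CH:2]=O)[NH2:5]`. Two bonds have to be made and one has to be broken: C7-N5 forms, N6-C2 forms, and N5-C2 breaks. C7-N6 drops to a single bond. Let us read that off the atoms. The amino nitrogen N5 leaves the carbonyl carbon C2 and ends up on C7, and N6 takes its place on C2. C7 now carries three nitrogens. Every hydrogen stays on the atom that brought it, and C2 keeps its oxygen. We optimise the saddle point and the minima on both sides at B3LYP-D3(BJ)/def2-SVP, in the gas phase, and at that saddle point the reacting atoms form a ring of four atoms. Every other level here is a single point on those structures. So we have two open questions on the board. How high is the passage through this ring? And how far does the number differ from one level to the next? We begin with the energy convention: barriers are counted from the separated molecules; unless something else is named they are given in electronic energy, in the gas phase, at B3LYP-D3(BJ)/def2-SVP. At the geometry's own level, the calculation finds a 40.9 kcal/mol barrier in electronic energy above the separated molecules at B3LYP-D3(BJ)/def2-SVP in the gas phase. Now we take the dispersion term away, keep the basis set and repeat the single point on those structures, which gives a 44.9 kcal/mol barrier in electronic energy above the separated molecules at B3LYP/def2-SVP//B3LYP-D3(BJ)/def2-SVP in the gas phase. At B3LYP-D3(BJ)/def2-SVP, in electronic energy, the D3(BJ) dispersion term lowers the barrier, counted from the separated molecules, by 4.0 kcal/mol. One more level remains on the board, and its single point gives a 43.2 kcal/mol barrier in electronic energy above the separated molecules at M06-2X/def2-TZVP//B3LYP-D3(BJ)/def2-SVP in the gas phase. Set against B3LYP-D3(BJ)/def2-SVP, M06-2X/def2-TZVP//B3LYP-D3(BJ)/def2-SVP raises the barrier, counted from the separated molecules, by 2.3 kcal/mol, both in electronic energy in the gas phase.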